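A: How high is the climb in `CO[C:6]1=[N:2][C@H:1](c2c(F)c(F)c(F)c(F)c2F)[CH2:9]1>>CO[C:6](/[N:2]=[CH:1]\c1c(F)c(F)c(F)c(F)c1F)=[CH2:9]`?

B: Start with the drawing. What sits where on the left side?

A: The left side is a four-membered ring with one nitrogen in it. C6 carries the methoxy group and is double-bonded to N2. C1 carries the pentafluorophenyl group and one hydrogen. C9 is a methylene that links C1 to C6.

B: And on the right?

A: An open chain. C9-C1 breaks. C9-C6 rises to a double bond, N2-C1 rises to a double bond, and C6-N2 drops to a single bond.

B: Does any hydrogen move?

A: None does. C1 keeps its one hydrogen and C9 keeps its two. The methoxy group stays on C6 and the pentafluorophenyl group stays on C1.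

As drawn, from left to right, this step is a four-electron ring opening of a 1-azetine.

B: Those changes touch every bond of the ring. Do they run through one passage, or does the path stop somewhere on the way?

A: The path runs in one stage.

B: Then the saddle point. How far apart are C9 and C1 there?

A: The path opens with a C9-C1 distance of 1.57 Å at the reactant end of the path and comes to a C9-C1 distance of 2.21 Å at the transition state.

B: And the bonding itself? What do the four ring bonds look like at that point?

A: Charges are IAO charges and bond orders are Wiberg bond orders in the IAO basis, at B3LYP-D3(BJ)/def2-SVP. The bond that has to break shows a bond order of 0.50 for C9-C1 at the transition state, and C9-C1 has covered 52% of the way to its product bond order. The other three ring bonds show a bond order of 1.25 for C9-C6, a bond order of 1.31 for N2-C1 and a bond order of 1.46 for C6-N2.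

B: Where does that place the saddle point between reactant and product?

A: The transition state is central.

B: The bond parts between a methylene carbon and the carbon bearing the aryl ring. Which end takes up electron density as it goes?

A: For the methylene carbon the calculation has a charge of -0.29 e on C9 at the reactant end of the path, then a charge of -0.38 e on C9 at the transition state. The carbon bearing the aryl ring shows a charge of 0.01 e on C1 at the reactant end of the path, then a charge of 0.06 e on C1 at the transition state.

B: Back to the opening question. How high is the climb?

A: Energies are given in free energy (harmonic, 1 atm) at ωB97M-V/def2-TZVP//B3LYP-D3(BJ)/def2-SVP in the gas phase, unless something else is named, and a barrier is counted from the reactant at its lowest located minimum. The climb comes out as a 41.1 kcal/mol barrier in free energy (harmonic, 1 atm) above the reactant at its lowest located minimum at ωB97M-V/def2-TZVP//B3LYP-D3(BJ)/def2-SVP in the gas phase.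

B: And where does the step end?

A: The open chain ends the step with a reaction energy of 7.6 kcal/mol in free energy (harmonic, 1 atm) between the separate, relaxed molecules of the two sides at ωB97M-V/def2-TZVP//B3LYP-D3(BJ)/def2-SVP in the gas phase.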